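In `C[C@@H:2]([CH2:7][CH:1]=[CH2:8])[C:4](F)=[CH2:9]>>C/[CH:2]=[C:4](/F)[CH2:9][CH2:8][CH:1]=[CH2:7]`, C2 carries a methyl group and a hydrogen, and its neighbour C4 carries a fluorine atom. The other neighbour of C2 is C7, a methylene group joined to C1. Both double bonds of the reactant end in a methylene carbon, C8 on the side of C1 and C9 on the side of C4.

Setting the two sides side by side settles which bonds must change. C8-C9 forms, joining those two ends. C7-C2 breaks. C1-C7 rises to a double bond, and so does C2-C4. C8-C1 drops to a single bond, and so does C4-C9. As drawn, from left to right, this step is a Cope rearrangement.

Where do the structures come from? The saddle point and the minima on both sides were optimised at B3LYP-D3(BJ)/def2-SVP in the gas phase. At the saddle point the reacting atoms form a ring of six atoms, a chair. Every other level here is a single point on those structures.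

Three questions stand open. How high is the barrier at the level of the geometry? What do B3LYP/def2-SVP and ωB97X-D/def2-TZVP give for this saddle point? And how far do their barriers lie from the first value?

Unless the sentence names something else, read every energy as electronic energy at B3LYP-D3(BJ)/def2-SVP in the gas phase and every barrier as measured from the reactant at its lowest located minimum.

The calculation arrives at a barrier of 33.0 kcal/mol in electronic energy above the reactant at its lowest located minimum at B3LYP-D3(BJ)/def2-SVP in the gas phase. Next comes a barrier of 35.9 kcal/mol in electronic energy above the reactant at its lowest located minimum at B3LYP/def2-SVP//B3LYP-D3(BJ)/def2-SVP in the gas phase. The remaining single point yields a barrier of 39.1 kcal/mol in electronic energy above the reactant at its lowest located minimum at ωB97X-D/def2-TZVP//B3LYP-D3(BJ)/def2-SVP in the gas phase.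

What separates the two ends of the step, the reactant and the product? Here the calculation has a reaction energy that comes to -0.7 kcal/mol in electronic energy between the reactant and the product, each at its lowest located minimum at B3LYP-D3(BJ)/def2-SVP in the gas phase. Beside it stands a reaction energy that comes to -1.4 kcal/mol in electronic energy between the reactant and the product, each at its lowest located minimum at B3LYP/def2-SVP//B3LYP-D3(BJ)/def2-SVP in the gas phase. The remaining single points yield a reaction energy that comes to -0.4 kcal/mol in electronic energy between the reactant and the product, each at its lowest located minimum at ωB97X-D/def2-TZVP//B3LYP-D3(BJ)/def2-SVP in the gas phase.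

Now the distance of each barrier from the geometry's own level, taken in the same order. For the first of the two single-point levels, with B3LYP-D3(BJ)/def2-SVP as the reference, B3LYP/def2-SVP//B3LYP-D3(BJ)/def2-SVP gives a barrier, counted from the reactant at its lowest located minimum, that is 2.9 kcal/mol higher, in electronic energy in the gas phase. And for the second, with B3LYP-D3(BJ)/def2-SVP as the reference, ωB97X-D/def2-TZVP//B3LYP-D3(BJ)/def2-SVP gives a barrier, counted from the reactant at its lowest located minimum, that is 6.1 kcal/mol higher, in electronic energy in the gas phase.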